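Bonds to make and break in `[CH:9]#[N+:8][NH-:5].c1cc([C:4]#[CH:6])ccn1>>c1cc(-[c:4]2[cH:9][n:8][nH:5][cH:6]2)ccn1`: two bonds form, C9-C4 and N5-C6, and none breaks outright. The step drawn here, read from left to right, is a 1,3-dipolar cycloaddition of a nitrile imine to an alkyne. Now the partners, for when I come back to this. The nitrile imine `[CH:9]#[N+:8][NH-:5]` is an open chain of three heavy atoms, C9, N8 and N5. C9 is the carbon end and bears one hydrogen. It is triply bonded to N8, which has the formal positive charge and no hydrogen. N5 is the far end, singly bonded to N8, with the formal negative charge and one hydrogen. The alkyne `[CH:6]#[C:4]c1ccncc1` is a terminal one on a six-membered pyridine ring, attached at the ring carbon opposite the ring nitrogen. C4 is the alkyne carbon that bears the pyridine ring, and C6 is the end carbon, with one hydrogen. C9 pairs with C4 and N5 pairs with C6, the end of the chain with the end of the alkyne in each case. New in `c1cc(-[c:4]2[cH:9][n:8][nH:5][cH:6]2)ccn1` is a five-membered ring containing both nitrogens, with the formal charges gone. C4 bears the pyridine ring there, C9 and C6 one hydrogen each, N5 its hydrogen, and N8 none. Gas phase, electronic energies, barriers from the separated molecules; the geometries come from B3LYP-D3(BJ)/def2-SVP. Between M06-2X/def2-TZVP and ωB97M-V/def2-TZVP this step's barrier moves by -1.4 kcal/mol: from 10.1 kcal/mol to 8.7 kcal/mol. Eight of ten of the 112 steps of its class computed alike show a move between -2.1 kcal/mol and -1.1 kcal/mol, with a median of -1.5 kcal/mol: this step lies inside that span. For a next step computed alike expect the barrier at ωB97M-V/def2-TZVP within 0.6 kcal/mol of its barrier at M06-2X/def2-TZVP plus the class's median: it held in eight of ten or more of these steps. Taken as it is, this step's barrier at M06-2X/def2-TZVP misses the one at ωB97M-V/def2-TZVP by 1.4 kcal/mol; the sum with the median, 8.6 kcal/mol, is 0.1 kcal/mol off, within the allowance. None of the 112 steps counted is this step.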